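Start at the reactant end of the path, with the atoms joined as drawn on the left of this reaction: `C[NH:4][CH:9](N)[N:5]=[C:7](N)N>>C[NH:4][C:7](N)(N)/[N:5]=[CH:9]/N`. Read the left side atom by atom. C9 carries a hydrogen, a plain amino group, the methylamino nitrogen N4 and N5. N5 is tied to C7 by a double bond, and C7 carries two amino groups. Now the right side. N4 sits on C7, which carries four nitrogens: N4, N5 and the two amino groups. The double bond now joins N5 and C9, and C9 keeps its hydrogen and its amino group. N5 stays bonded to both carbons on both sides, and N4 keeps its methyl group and its hydrogen. So the methylamino group moves from C9 to C7 across N5, with nothing added and nothing lost.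

The bonds that change are these. N4-C7 forms. C9-N4 breaks. C7-N5 drops to a single bond, and C9-N5 rises to a double bond. At the transition state the reacting atoms N4, C9, N5 and C7 form a ring of four atoms. The path runs in one stage.

Some ground rules for the numbers: what follows is electronic energy at B3LYP-D3(BJ)/def2-SVP in the gas phase wherever nothing else is named, with each barrier counted from the minimum at the reactant end of the path. Charges are IAO charges and bond orders are Wiberg bond orders in the IAO basis.

The atoms to watch are N4 and C7, the pair that has to join, and the C9-N4 bond that has to go. In the calculation, at 1% of the stretch of the path in which the bonds change the electronic energy at B3LYP-D3(BJ)/def2-SVP in the gas phase is 36.3 kcal/mol above the minimum at the reactant end of the path, with N4-C7 at 2.23 Å (bond order 0.08), C9-N4 at 1.50 Å (0.93).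

How high is the barrier for moving the group across? The calculation gives a 54.9 kcal/mol barrier in electronic energy above the minimum at the reactant end of the path at B3LYP-D3(BJ)/def2-SVP in the gas phase. Right beside it stands a 52.5 kcal/mol barrier in electronic energy above the minimum at the reactant end of the path at ωB97M-V/def2-TZVP//B3LYP-D3(BJ)/def2-SVP in the gas phase.

Where on the way does the transition state lie? The transition state lies at 48% of the stretch of the path in which the bonds change, and judged by how far the bond changes have come, the transition state is central.

Do N4-C7 and C9-N4 change together, or one after the other? Along the path C9-N4 lags behind N4-C7. N4-C7 is half changed at 32% of the stretch of the path in which the bonds change, and C9-N4 is half changed at 58% of that stretch.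

Back to N4-C7 and C9-N4: at 49% of the stretch of the path in which the bonds change the electronic energy at B3LYP-D3(BJ)/def2-SVP in the gas phase is 54.9 kcal/mol above the minimum at the reactant end of the path, with N4-C7 at 1.65 Å (bond order 0.71), C9-N4 at 1.74 Å (0.62). The point at 49% of that stretch is not the path's end: its energy stands 44.6 kcal/mol above the minimum at the product end of the path. The step carries a 10.3 kcal/mol reaction energy in electronic energy between the minima at the two ends of the path at B3LYP-D3(BJ)/def2-SVP in the gas phase.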